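Start with what you can read straight off the drawings. In `C=CC[N+:8](=[CH2:7])[O-:6]` the nitrogen N8 carries an allyl group, a doubly bonded methylene end C7, and O6 with its formal negative charge, while N8 itself bears the formal positive one. Only hydrogens sit on C7. Now the partner, `N#C[C:4](C#N)=[CH2:2]`. Its double bond joins C2, a bare methylene end, to C4, which carries both cyano groups.

What can happen when these two meet? C7 and O6 each have to find a carbon of the alkene, and there are two ways to pair them. On the substituted carbon at carbon path, C7-C4 and O6-C2 form, giving `C=CC[N:8]1[CH2:7][C:4](C#N)(C#N)[CH2:2][O:6]1`. On the substituted carbon at oxygen path, C7-C2 and O6-C4 form, giving `C=CC[N:8]1[CH2:7][CH2:2][C:4](C#N)(C#N)[O:6]1`. What do the two paths share? In each, two new bonds form and the product holds a ring of five atoms with N8 bonded to O6. In each, C7-N8 drops to a single bond and C4-C2 drops to a single bond.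

What would you guess from these structures alone? The forecaster reasoned that O6 would be the nucleophilic end and C7 the electrophilic end. It reasoned that the two cyano groups would leave the accepting orbital largely on the bare end C2, and that C4 would best carry negative charge once a bond had started at C2. O6 should reach for C2 first, and C7 should close later onto C4. The forecaster argued that the reverse pairing would join O6 to the carbon that least wants to accept. The forecaster expected that the substituted carbon at carbon path would have the lower barrier, and that a clear gap would separate the two paths.

For the energies, energies are given in electronic energy at ωB97M-V/def2-TZVP//B3LYP-D3(BJ)/def2-SVP in the gas phase, unless something else is named, and a barrier is counted from the separated molecules. Now the ordering of the two paths: the blind forecast that the substituted carbon at carbon path would have the lower barrier holds: the barrier in electronic energy above the separated molecules at ωB97M-V/def2-TZVP//B3LYP-D3(BJ)/def2-SVP in the gas phase on the substituted carbon at oxygen path, 4.0 kcal/mol, is higher than that on the substituted carbon at carbon path, -3.1 kcal/mol. The blind forecast of 4.0 kcal/mol for the gap by which the substituted carbon at carbon path would lie below the other, both barriers taken in electronic energy above the separated molecules at ωB97M-V/def2-TZVP//B3LYP-D3(BJ)/def2-SVP in the gas phase, came out 3.1 kcal/mol too small.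

In the calculation, the barrier in electronic energy above the separated molecules at ωB97M-V/def2-TZVP//B3LYP-D3(BJ)/def2-SVP in the gas phase of the substituted carbon at carbon path lies 7.1 kcal/mol below that of the substituted carbon at oxygen path. The substituted carbon at carbon path is favoured over the substituted carbon at oxygen path, of the paths computed. What of the products? The reaction energy in electronic energy between the separate, relaxed molecules of the two sides at ωB97M-V/def2-TZVP//B3LYP-D3(BJ)/def2-SVP in the gas phase on the substituted carbon at oxygen path, -30.3 kcal/mol, is higher than that on the substituted carbon at carbon path, -32.7 kcal/mol. A second pair of barriers is worth a look: the barrier in electronic energy above the separated molecules at B3LYP-D3(BJ)/def2-SVP in the gas phase on the substituted carbon at oxygen path, -3.0 kcal/mol, is higher than that on the substituted carbon at carbon path, -6.2 kcal/mol.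

How do the two transition states differ? In each, the reacting atoms form a ring of five atoms. Before you compare them, note that the charges are IAO charges and the bond orders are of Wiberg's kind, in the IAO basis, at B3LYP-D3(BJ)/def2-SVP. Take the saddle point where C7 meets C4: it shows C7-C4 at 2.46 Å and O6-C2 at 1.71 Å at the transition state of the substituted carbon at carbon path. Which new bond has come further? O6-C2 is further along than C7-C4 at the transition state of the substituted carbon at carbon path, and the transition state of the substituted carbon at carbon path is central. Then take the saddle point where C7 meets C2: it has C7-C2 at 2.03 Å and O6-C4 at 2.41 Å at the transition state of the substituted carbon at oxygen path. Ask the same question here. At the transition state of the substituted carbon at oxygen path, O6-C4 is less advanced than C7-C2, and the transition state of the substituted carbon at oxygen path is early.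

Where does the charge sit on the alkene carbons at these saddle points? The path with C7 meeting C4 has -0.20 e on C4 at the transition state of the substituted carbon at carbon path and -0.10 e on C2. The path with C7 meeting C2 has -0.08 e on C4 at the transition state of the substituted carbon at oxygen path and -0.24 e on C2. Now compare the atom that started as the methylene end on nitrogen: the charge on C7 at the transition state of the substituted carbon at oxygen path, -0.19 e, is more negative than that at the transition state of the substituted carbon at carbon path, -0.12 e. Does the charge on C7 at the transition state go along with the barrier here? In this pair the lower barrier in electronic energy above the separated molecules at ωB97M-V/def2-TZVP//B3LYP-D3(BJ)/def2-SVP in the gas phase goes with the less negative charge on C7 at the transition state.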